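Begin at the reactant end of the path, before any bond has started to change, and take the whole step as drawn, with its labels: `C[c:2]1[n:7][n:5][cH:9][n:6][n:4]1.COC(=O)[C:11](SC)=[CH2:8]>>COC(=O)[C@@:11]1(SC)[C@:2]2(C)[N:7]=[N:5][C@@H:9]([N:6]=[N:4]2)[CH2:8]1`. As drawn, from left to right, this step is a Diels-Alder reaction of an azine with an alkene.

What do you have in front of you? On the left stands the azine, `C[c:2]1[n:7][n:5][cH:9][n:6][n:4]1`: a ring of six atoms, four of them nitrogen and two of them carbon. Walk round the labelled ring and you pass C2, N7, N5, C9, N6 and N4, and then you are back at C2. So the two ring carbons are separated by a pair of nitrogens on either side. Beside the azine stands the alkene, `[CH2:8]=[C:11](SC)C(=O)OC`, with its double bond between C11 and C8.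

Which atoms are joined? Look at the product, `COC(=O)[C@:11]1(SC)[CH2:8][C@H:9]2[N:5]=[N:7][C@:2]1(C)[N:4]=[N:6]2`. C2 is now bonded to C11, and C9 is bonded to C8, so two bonds form: C2-C11 and C9-C8.

What do these atoms carry? C2 bears a methyl group and has N4 and N7 as neighbours. C9 bears a hydrogen and has N5 and N6 as neighbours. C11 bears a methyl ester group and a methylthio group, the latter bound through sulfur. C8 is the methylene end of the alkene, with two hydrogens. Notice how the partners are paired: C2-C11 joins the methyl-bearing ring carbon to the alkene carbon with the ester and methylthio groups, while C9-C8 joins the ring carbon with the hydrogen to the methylene end.

And the bonds that are already there? C11-C8 drops to a single bond. In the azine ring, C2-N4, C2-N7, N6-C9 and N5-C9 each drop to a single bond. N4-N6 rises to a double bond, and so does N7-N5.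

What have you got at the far end of the path? Every atom of both molecules stays in the product. C2 and C9 are now bridgeheads, linked by three bridges of two atoms each: N7 and N5, N4 and N6, and C11 and C8. C11 ends up bonded to C2, C8, sulfur and the ester carbon. C8 keeps its two hydrogens and is bonded to C11 and C9.

At B3LYP-D3(BJ)/def2-SVP in the gas phase: electronic energies, counted from the complex of the two partners; a bond's progress is the share made of its change in Wiberg bond order between the path's two ends. This step's barrier is 19.2 kcal/mol and its reaction energy -2.5 kcal/mol. The saddle point has C2-C11 at 2.56 Å (bond order 0.18) and C9-C8 at 1.87 Å (bond order 0.54). On the mean the two forming bonds have come 39% of their way at the saddle point; the 422 steps of its class computed alike show a median of 42%, eight of ten between 39% and 45%: this step lies at the lower edge of that span, within a point of its end. Up to a reaction energy of -5.7 kcal/mol, their median, these steps make up the more downhill half, with saddle points at a median of 41%; the other half at 44%: in this class the bonds have come less far at the saddle points of the more downhill steps; this step is of the less downhill half. Taken class by class, 167 classes computed alike: the classes' saddle points lie at a median of 26% in the third with the most downhill median reaction energies (-107.9 kcal/mol to -35.0 kcal/mol), 39% in the middle third, 51% in the third at the uphill end (-7.8 kcal/mol to +38.4 kcal/mol); this step's class, at -5.7 kcal/mol, belongs to the last third; for related steps textbooks know this direction, the more downhill the earlier the saddle point, as the Hammond postulate. Eight of ten or more of the steps of this step's class keep within 3 points of its median; allow for as much on a next step of the class; less far the more downhill that next step is. For steps of this kind the more reliable ωB97M-V/def2-TZVP puts the reaction energy about 6 kcal/mol lower than B3LYP-D3(BJ)/def2-SVP does, which would make it about -8 kcal/mol for this step. ωB97M-V/def2-TZVP also gives this step a barrier of 23.7 kcal/mol, though it may overshoot there. At ωB97M-V/def2-TZVP the median reaction energy for this step's class would be about -12 kcal/mol in place of -5.7 kcal/mol.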